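`C[CH:5]([OH:4])[NH:8][CH:1]=O`

On C5 of the step `C[CH:5]([OH:4])[NH:8][CH:1]=O>>[H]/[N:8]=[CH:5]\C.O=[CH:1][OH:4]` sit a methyl group, a hydroxyl group, one hydrogen and N8. By its class are meant the steps of two public data sets, computed anew, that share its pattern of bonds formed, broken and changed in order between the same elements.

What stands on the far side of N8? N8 carries one hydrogen and links C5 to C1. C1 is a formyl carbon: it bears one hydrogen and a doubly bonded oxygen. The reactant is an open chain, with no ring as drawn, and its two carbons C5 and C1 each carry two heteroatoms: oxygen and nitrogen in both cases.

Which atoms react? There are four: C1, O4, C5 and N8. The hydroxyl oxygen O4 starts out on C5, and the formyl carbon C1 starts out on N8.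

Which bonds change? Two bonds break and one forms. C5-O4 breaks, N8-C1 breaks, and C1-O4 forms, all in the same step. C5-N8 rises to a double bond. At the saddle point the four reacting atoms form a ring of four atoms.

Does any hydrogen change its atom? None does. O4 keeps its hydrogen, N8 keeps its hydrogen, and C1 and C5 keep theirs. The methyl group and the doubly bonded oxygen on C1 have no part in the list of changed bonds.

What comes out? The one molecule becomes two. The imine `[H]/[N:8]=[CH:5]\C` is new by its double bond between C5 and N8, with the methyl group and a hydrogen on C5 and a hydrogen on N8. Formic acid, `O=[CH:1][OH:4]`, is new by the bond that gives C1 the hydroxyl oxygen O4.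

Electronic energies in the gas phase, barriers from the minimum at the reactant end of the path; both levels on geometries from B3LYP-D3(BJ)/def2-SVP. This step's barrier reads 60.1 kcal/mol at B3LYP/def2-SVP and 59.8 kcal/mol at B3LYP-D3(BJ)/def2-SVP, a move by -0.3 kcal/mol. The 143 steps of its class computed alike show -0.3 kcal/mol in the median for that change, eight of ten between -1.0 kcal/mol and +0.3 kcal/mol: this step lies inside that span. Between B3LYP/def2-SVP and B3LYP-D3(BJ)/def2-SVP the class's median move is small, -0.3 kcal/mol: on a next step of this class computed alike it is the allowance that counts: 0.7 kcal/mol around the barrier at B3LYP/def2-SVP with the median added, as in eight of ten or more of these steps. For this step too the sum came within the allowance: 59.8 kcal/mol, 0.0 kcal/mol from its barrier at B3LYP-D3(BJ)/def2-SVP; with nothing added the two barriers lie 0.3 kcal/mol apart; this step is itself among the 143 steps counted.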